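Which groups sit on or next to the reacting atoms in `CC(=O)[C:7]#[N+:9][O-:3].C/[CH:1]=[CH:6]/C=O>>CC(=O)[C:7]1=[N:9][O:3][C@H:1](C)[C@H:6]1C=O`? The nitrile oxide `CC(=O)[C:7]#[N+:9][O-:3]` carries an acetyl group on C7. The alkene `C/[CH:1]=[CH:6]/C=O` carries a methyl group on C1 and a formyl group on C6, drawn trans across the double bond, and each of these two carbons also holds one hydrogen.

As drawn, from left to right, this step is a 1,3-dipolar cycloaddition of a nitrile oxide to an alkene.

How are the reacting atoms of the nitrile oxide joined? C7, N9 and O3 are bonded in a row. C7-N9 is drawn as a triple bond, N9 bears a formal positive charge, and O3, bonded to N9, bears a formal negative charge.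

Which bonds are new on the product side? Two bonds form, C7-C6 and O3-C1. They close a ring of five atoms in `CC(=O)[C:7]1=[N:9][O:3][C@H:1](C)[C@H:6]1C=O`: C7, N9, O3, C1 and C6. The product carries no formal charge.

Which bonds are gone? C6-C1 drops to a single bond. C7-N9, triple on the left, is a double bond on the right.

What do the ring carbons carry in the product? C7 bears the acetyl group and has no hydrogen. C1 and C6 are stereocentres as drawn: C1 bears the methyl group and is bonded to O3, and C6 bears the formyl group and is bonded to C7.

The energies are electronic, in the gas phase; one set of geometries, optimised at B3LYP-D3(BJ)/def2-SVP, serves both levels; by reaction energy is meant the difference between the separate, relaxed molecules of the two sides. This step's reaction energy reads -37.4 kcal/mol at B3LYP/def2-SVP and -44.4 kcal/mol at B3LYP-D3(BJ)/def2-SVP; the shift is -7.0 kcal/mol. Within the class, over 1,539 counted steps, shifts run from -8.8 kcal/mol to -5.9 kcal/mol in eight cases of ten, with a median of -7.3 kcal/mol; this step is among those counted and lies inside that span. On a further step of the class, its reaction energy at B3LYP/def2-SVP less 7.3 kcal/mol stands for the one at B3LYP-D3(BJ)/def2-SVP, allowing 1.5 kcal/mol (how far the span above reaches from its median); the margin is on the shift between the two levels alone, not on how accurate either level is. Applied to this step, the rule turns -37.4 kcal/mol into -44.7 kcal/mol (less 7.3 kcal/mol), where B3LYP-D3(BJ)/def2-SVP gives -44.4 kcal/mol; the difference, 0.3 kcal/mol, is inside the margin.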